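The forecaster could see the two drawn structures, the bonds that change, and the method to be used. No number of the calculation was in view: no energy, no length, no bond order.

What do the structures say? The reactant `N[c:6]1[cH:3][o:5]c(=O)[nH]1` is a five-membered ring that holds one oxygen, O5, and one nitrogen. C3 sits next to O5 and carries H3. Its neighbour C6 carries the amino group and is bonded to the ring nitrogen. In the product `N[C@H:6]1[C-:3]=[O+:5]C(=O)N1` the hydrogen stands on C6. C6-H3 forms and C3-H3 breaks. C6 ends with four single bonds, and C3 is drawn with a negative formal charge beside a positively charged O5. The three reacting atoms C3, C6 and H3 make up a ring of three at the transition state.

How high should the barrier be? The forecaster reasoned that the shift would destroy the delocalised ring and leave C3 as a divalent carbon. It reasoned that only the lone pair of the neighbouring oxygen could support that centre. The product was therefore expected to be much less stable than the reactant, so the barrier should stand above an already costly product. The forecaster argued that a hydrogen passing from one unsaturated carbon to its neighbour should be costly in itself, since it would have to bridge the carbon-carbon bond. The amino group was expected to give no help, and the carbonyl group was thought to be a spectator.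

Where should the hydrogen be at the saddle point? The forecaster reasoned that so costly a step should have a transition state that looks like the product. The bond from H3 to C3 was expected to be stretched considerably, and the new bond to C6 should already be fairly short. The hydrogen would bridge the two carbons but be displaced toward C6. The forecaster concluded that the transition state would be late.

What geometry does the calculation give? It starts with C3-H3 measuring 1.08 Å at the reactant end of the path and ends with C6-H3 measuring 1.10 Å at the product end of the path. Between them, C3-H3 at the transition state, 1.47 Å, is longer than C6-H3, 1.27 Å.

How are the bonds shared out there? One convention is needed: by bond order is meant the Wiberg bond order in the IAO basis, by charge the IAO charge, at B3LYP-D3(BJ)/def2-SVP. The calculation gives a bond order of 0.55 for C6-H3 at the transition state and a bond order of 0.33 for C3-H3. For the pair as a whole, the two forming and breaking bonds have made 63% of their change in bond order on average. The two ring bonds at C3 are also involved, and the calculation gives a bond order of 1.19 for C6-C3 and a bond order of 1.17 for C3-O5. As for the course of the path, along the path the bonds change in one stage.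

Does the hydrogen travel with much charge? The calculation puts a charge of 0.16 e on H3 at the reactant end of the path and a charge of 0.17 e on H3 at the transition state.

What does the step cost? For the energies, unless something else is named, an energy here is an electronic energy at ωB97M-V/def2-TZVP on geometries from B3LYP-D3(BJ)/def2-SVP in the gas phase, and a barrier is counted from the minimum at the reactant end of the path. The calculation gives a 59.6 kcal/mol barrier in electronic energy above the minimum at the reactant end of the path at ωB97M-V/def2-TZVP//B3LYP-D3(BJ)/def2-SVP in the gas phase. For the two ends it gives a reaction energy of 46.4 kcal/mol in electronic energy between the minima at the two ends of the path at ωB97M-V/def2-TZVP//B3LYP-D3(BJ)/def2-SVP in the gas phase.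

What became of the guesses? On the energy, the blind forecast of 72.0 kcal/mol for the barrier in electronic energy above the minimum at the reactant end of the path at ωB97M-V/def2-TZVP//B3LYP-D3(BJ)/def2-SVP in the gas phase came out 12.4 kcal/mol too high. On the new bond, the blind forecast of 1.24 Å for C6-H3 at the transition state came out 0.03 Å too short, which counts as a hit. On the old bond, the forecast of 1.42 Å for C3-H3 came out 0.05 Å too short, which counts as a hit. On the place of the saddle point, the blind forecast that the transition state would be late holds: the saddle point is late.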